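Two bonds have to be made in `CCC/[C:8](C)=[S+:6]/[O-:5].CC(=O)[C:9]#[CH:4]>>CCC[C@@:8]1(C)[S:6][O:5][C:9](C(C)=O)=[CH:4]1`: C8-C4 and O5-C9. C8-S6 drops to a single bond, and C4-C9 drops to a double bond. S6-O5 is drawn as a single bond on both sides of the arrow, with S6 formally positive and O5 formally negative on the left.

As drawn, from left to right, this step is a 1,3-dipolar cycloaddition of a sulfine (a thiocarbonyl oxide) to an alkyne.

On the left, C8 carries a propyl group and a methyl group and is doubly bonded to S6, which bears O5. In the alkyne, C4 is the terminal carbon with its hydrogen, and C9 carries the acetyl group. One new bond joins the carbon of the sulfine to that terminal carbon. The other joins the oxygen of the sulfine to the carbon with the acetyl group. The atoms C8, S6, O5, C9 and C4 are therefore linked into one ring, with C4 and C9 doubly bonded to each other inside it. C8 is a stereocentre in the product as drawn, and S6 and O5 are now neighbours in the ring.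

Two conventions apply to all that comes. Barriers are counted from the complex of the two partners; unless something else is named they are given in electronic energy, in the gas phase, at B3LYP-D3(BJ)/def2-SVP. Bond orders are Wiberg bond orders in the IAO basis.

How far apart are C8 and C4, and O5 and C9, near the opening of the stretch in which the bonds change? In the calculation, at 1% of the stretch of the path in which the bonds change the electronic energy at B3LYP-D3(BJ)/def2-SVP in the gas phase is 10.9 kcal/mol above the complex of the two partners, with C8-C4 at 2.57 Å (bond order 0.07), O5-C9 at 2.66 Å (0.04).

Where does the transition state lie? The transition state lies at 33% of the stretch of the path in which the bonds change, and judged by how far the bond changes have come, the transition state is early.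

How high is the climb to it? The calculation arrives at a barrier in electronic energy above the complex of the two partners at B3LYP-D3(BJ)/def2-SVP in the gas phase that comes to 19.0 kcal/mol. Beside it stands a barrier in electronic energy above the complex of the two partners at ωB97M-V/def2-TZVP//B3LYP-D3(BJ)/def2-SVP in the gas phase that comes to 26.3 kcal/mol.

Which of the two new bonds has come further at that saddle point? C8-C4 is further along than O5-C9 at the transition state.

Do C8-C4 and O5-C9 change together or one after the other? Along the path O5-C9 lags behind C8-C4. For the two bonds in turn, C8-C4 is half changed at 37% of the stretch of the path in which the bonds change, and O5-C9 is half changed at 63% of that stretch.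

How many stages does the path have? The path has a single stage.

What do C8-C4 and O5-C9 look like near the close of the stretch? On the computed path, at 99% of the stretch of the path in which the bonds change the electronic energy at B3LYP-D3(BJ)/def2-SVP in the gas phase is 33.6 kcal/mol below the complex of the two partners, with C8-C4 at 1.55 Å (bond order 0.97), O5-C9 at 1.42 Å (0.99).

At 99% of that stretch the path is not yet at its end: the energy there lies 21.3 kcal/mol above the minimum at the product end of the path. The step as a whole has a reaction energy in electronic energy between the minima at the two ends of the path at B3LYP-D3(BJ)/def2-SVP in the gas phase that comes to -54.9 kcal/mol. Oxidised sulfur needs a larger basis than def2-SVP. B3LYP-D3(BJ)/def2-SVP puts this step's reaction energy too low: on the same geometries ωB97M-V/def2-TZVP gives -46.2 kcal/mol.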